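In `C(/C=C\CN)[N:6](C[C@H]1O[C@@H](n2cnc3c(ncnc23)N)[C@@H]2OC(C)(O[C@H]12)C)C.C[CH2:5][Br:1]>>CC1(C)O[C@@H]2[C@H](O1)[C@@H](C[N@+:6](C)(C/C=C\CN)[CH2:5]C)O[C@H]2n1cnc2c(N)ncnc21.[Br-:1]`, N6 carries a methyl group, a methylene joined to the sugar ring of the substrate, and a methylene at one terminus of a cis-alkene chain whose other terminus bears a primary amine. In the bromoethane, C5 is a methylene carbon bonded to a methyl group and to Br1. In kind, the step is a substitution of halide by a tertiary amine. Between the reactants and the products, N6-C5 forms and C5-Br1 breaks. In the product, N6 bears four carbon substituents and a formal positive charge, and Br1 is a bromide anion; the primary amine of the chain is unchanged as drawn.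

How high is the saddle point between these two sides? Does its height remain one number when the kind of energy changes, or when the zero of the count changes? In what comes next, the scale is gas-phase electronic energy, from the isolated molecules, if nothing else is said. Energies and coordinates were taken from OrbMol v2 (a neural network potential). This step has a barrier of 22.7 kcal/mol, in electronic energy, above the separate molecules. The barrier comes from a single initial conformer.

The next kind of energy is free energy, with low modes treated after Grimme. That treatment counts each vibration as something between an oscillator and a free rotor, and the softer the vibration, the closer to the rotor. On the scale of free energy (low modes treated after Grimme, at 298 K and 1 atm), the barrier from the separate molecules is 15.6 kcal/mol higher than in electronic energy. That places the step at a barrier of 38.3 kcal/mol, in free energy, above the separated molecules.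

From where is the barrier counted? Two partners offer two possible zeros. The electronic barrier is 7.8 kcal/mol higher from the complex of the two partners than from the isolated molecules. The saddle point then has a barrier of 30.5 kcal/mol, in electronic energy, above the complex of the two partners. Beside it stands a barrier of 32.3 kcal/mol, in free energy, above the partners' complex. The potential imitates ωB97M-V/def2-TZVPD.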